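Which bonds are made and which lose order in `[N-:8]=[N+:9]=[O:1].COC(=O)O[CH:2]=[CH2:3]>>COC(=O)O[C@@H:2]1[O:1][N:9]=[N:8][CH2:3]1`, and what barrier does this step carry?

The bonds to make are O1-C2 and N8-C3, and no bond breaks outright: O1-N9 and C2-C3, both double as drawn, each drop to a single bond. The step drawn here, read from left to right, is a 1,3-dipolar cycloaddition of nitrous oxide to an alkene. Nitrous oxide is a chain of three atoms, O1, N9 and N8, drawn with a double bond on each side of N9, a positive charge on N9 and a negative charge on N8. The alkene is methyl vinyl carbonate: C2 carries one hydrogen and the oxygen of the methyl carbonate group, and C3 is a methylene end with two hydrogens. New in the product is a five-membered ring of O1, C2, C3, N8 and N9, drawn free of formal charges, with a double bond between the two nitrogens. C2 now bears O1, the carbonate oxygen and one hydrogen and is drawn as a stereocentre; C3 is a ring methylene bound to N8.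

Counted from the separated molecules: electronic energies, gas phase, geometries from B3LYP-D3(BJ)/def2-SVP throughout. The barrier of this step: 27.1 kcal/mol at B3LYP/def2-SVP; 22.9 kcal/mol at B3LYP-D3(BJ)/def2-SVP; the move, -4.2 kcal/mol. The moves of 284 steps computed alike in its class have the median -5.6 kcal/mol; eight of ten are found in the span from -6.5 kcal/mol to -4.7 kcal/mol: this step lies over the upper end of that span. On a next step computed alike the B3LYP/def2-SVP barrier and the class's median together estimate the barrier that B3LYP-D3(BJ)/def2-SVP would give, allowance 0.9 kcal/mol: in eight of ten cases or more a counted step stayed within the allowance. Taken as it is, this step's barrier at B3LYP/def2-SVP misses the one at B3LYP-D3(BJ)/def2-SVP by 4.2 kcal/mol; the median puts the sum at 21.5 kcal/mol, a distance of 1.4 kcal/mol: outside the allowance. This step is itself among the 284 steps counted.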